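On seeing `C/[N:7]=[C:9](\c1ccc(C2CCC2)cc1)[N:4]=[N+:3]=[N-:1]>>C[n:7]1[c:9](-c2ccc(C3CCC3)cc2)[n:4][n:3][n:1]1`, the forecaster pictured the lone pair on N7 attacking the azide terminus N1. It reasoned that the nitrogen-nitrogen multiple bonds of the azide would shift into the new ring during that attack.

What do the drawn structures hold? On the left, N7 carries the methyl group and is double-bonded to C9. C9 also carries the aryl ring, which bears a cyclobutyl group. The third neighbour of C9 is N4, the start of the azide chain N4, N3, N1. In that chain N3 is drawn with a formal positive charge and N1 with a formal negative charge. The left side shows no bond between N7 and N1. One bond forms, N7-N1. The product on the right is drawn with a new five-membered ring of four nitrogens and one carbon.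

As drawn, from left to right, this step is an azide-tetrazole ring closure.

What should the climb to the transition state cost? The forecaster judged that the lone pair on N7 would lie on the same side as N4. It reasoned that the azide could then swing toward that lone pair. The forecaster assumed that the aryl group on C9 would be roughly neutral and that the remote cyclobutyl group would be a spectator. The methyl group on N7 was thought to raise the nucleophilicity of that nitrogen slightly. The forecaster reasoned that the main expense would be turning the azide round and bending N1 inward. It thought that the loss of azide linearity and the entropy of freezing the rotation would govern the barrier. From these costs the forecaster inferred a value for the free-energy barrier.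

What should the transition state look like? The forecaster argued that the product should be far more stable than the reactant. It reasoned that the transition state should therefore come before the ring is tight. The forecaster expected the forming N7-N1 bond to be still long there, with the azide partly bent. The forecaster concluded that the transition state would be central.

How high is the climb in the calculation? What follows is free energy (low modes after Grimme, 1 atm) at ωB97M-V/def2-TZVP on geometries from B3LYP-D3(BJ)/def2-SVP in the gas phase wherever nothing else is named, with each barrier counted from the reactant at its lowest located minimum. For the climb itself, the barrier in free energy (low modes after Grimme, 1 atm) above the reactant at its lowest located minimum in the gas phase, always with the saddle point and the minima on both sides as optimised at B3LYP-D3(BJ)/def2-SVP, comes to 13.1 kcal/mol at B3LYP-D3(BJ)/def2-SVP, 13.8 kcal/mol at B3LYP-D3(BJ)/def2-TZVP, 14.2 kcal/mol at ωB97X-D/6-311+G(d,p), 14.4 kcal/mol at ωB97X-D/def2-SVP and 13.9 kcal/mol at ωB97M-V/def2-TZVP. The blind forecast of 18.0 kcal/mol for the barrier in free energy (low modes after Grimme, 1 atm) above the reactant at its lowest located minimum at ωB97M-V/def2-TZVP//B3LYP-D3(BJ)/def2-SVP in the gas phase came out 4.1 kcal/mol too high.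

Where does the step end in energy? From the open reactant to the closed ring, the calculation arrives at a reaction energy of -21.1 kcal/mol in free energy (low modes after Grimme, 1 atm) between the separate, relaxed molecules of the two sides at ωB97M-V/def2-TZVP//B3LYP-D3(BJ)/def2-SVP in the gas phase.

What stands at the top of the climb? The saddle point between the two sides has a single imaginary frequency of 283i cm-1. Along the path the bonds change in one stage.

How long is the new bond at that point? The path takes it to N7-N1 at 1.35 Å at the product end of the path, and the saddle point has N7-N1 at 2.20 Å at the transition state. On this distance, the forecast of 2.10 Å for N7-N1 came out 0.10 Å too short, which counts as a hit.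

How is charge placed on the two atoms that join? The charges are IAO charges and the bond orders are of Wiberg's kind, in the IAO basis, at B3LYP-D3(BJ)/def2-SVP. The path starts with -0.32 e on N7 at the reactant end of the path and -0.14 e on N1. The saddle point has -0.25 e on N7 at the transition state and -0.08 e on N1.

How far have the bonds come at the saddle point? The forming contact has an N7-N1 bond order of 0.32. Around the carbon and along the azide chain, the same structure has a C9-N4 bond order of 1.08, an N7-C9 bond order of 1.73 and an N3-N1 bond order of 2.20. N7-N1 stands at 23% of its change in bond order. The blind forecast that the transition state would be central does not hold: this is an early transition state.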